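`c1ccc([C:8]2=[N:1][C@H:9](c3ccoc3)[CH2:4]2)cc1>>c1ccc([C:8](/[N:1]=[CH:9]\c2ccoc2)=[CH2:4])cc1`

`c1ccc([C:8]2=[N:1][C@H:9](C3CC3)[CH2:4]2)cc1>>c1ccc([C:8](/[N:1]=[CH:9]\C2CC2)=[CH2:4])cc1`

Each of the two reactions drawn here, read from left to right, is a four-electron ring opening of a 1-azetine.

What stays the same in both reactions is the four-membered ring of the reactant, built from one nitrogen and three carbon atoms, and the phenyl group attached to that ring. Going round the ring, C8 carries the phenyl group and is double-bonded to N1, N1 is joined to C9, C9 is joined to the methylene carbon C4, and C4 closes the ring at C8. In the 3-furyl member and the cyclopropyl member alike, the ring opens at C4-C9, which breaks. C4-C8 rises to a double bond, N1-C9 rises to a double bond, and C8-N1 drops to a single bond. The one group that is changed stands on C9, directly on an atom of the bond that breaks; C9 also carries one hydrogen. The 3-furyl member has there a five-membered ring of four carbons and one oxygen, bonded through a ring carbon that is not adjacent to the oxygen. The cyclopropyl member has a three-membered ring of carbon atoms, bonded through one of them. Both of these rings stay intact in the products. The products are open-chain azadienes, with the terminal methylene C4 at one end and C9, bearing its hydrogen and the changed group, at the other. The stereocentre at C9 in each reactant is gone in the product.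

The geometries come from B3LYP-D3(BJ)/def2-SVP for both kinds of energy, the harmonic frequencies from the same level; a barrier means, for both members, the height above the reactant at its lowest located minimum; the level B3LYP-D3(BJ)/def2-SVP and the gas phase apply to every barrier here; no lower barrier is named where the two lie within 1.0 kcal/mol; the free energies are for 298.15 K, each molecule taken as an ideal gas at 1 atm.

The 3-furyl member's barrier stands at 34.7 kcal/mol and the cyclopropyl member's at 36.6 kcal/mol in electronic energy, a gap of 1.9 kcal/mol with the 3-furyl member as the lower.

The barriers in free energy are 33.3 kcal/mol for the 3-furyl member and 35.0 kcal/mol for the cyclopropyl member; the gap is 1.7 kcal/mol, and the lower barrier is the 3-furyl member's.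

The change from electronic energy to free energy moves the 3-furyl member's barrier by -1.4 kcal/mol and the cyclopropyl member's by -1.6 kcal/mol: the gap (the cyclopropyl member's barrier less the 3-furyl member's) goes from +1.9 kcal/mol to +1.7 kcal/mol and so moves by 0.2 kcal/mol.

Taking the counted pairs of the class together, 399 pairs of 336 reactions, a single barrier moves by a median of 1.6 kcal/mol, the gap of a pair by a median of 0.3 kcal/mol, signs left aside; eight of ten gaps stay within 0.7 kcal/mol; among the 266 pairs with a called gap in electronic energy the order is the same in free energy for 251, the other way round for none and too close to call for 15; this pair is among those counted.

If a further pair of this class is in question, carry the gap over from electronic energy to free energy unchanged and allow 0.7 kcal/mol, which covers eight cases of ten; the barriers themselves move at least twice as far: 1.6 kcal/mol in the median against 0.3 kcal/mol; how true the harmonic treatment is lies outside these numbers.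

The gap of this pair moves by 0.2 kcal/mol, which lies within the 0.7 kcal/mol that covers eight cases of ten; the 3-furyl member has the lower barrier in electronic energy and in free energy alike: the order holds.

How often such an estimate holds was counted on some computed cases of the class; for further cases it may hold less often.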